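In `C[N+:5](=[CH2:1])[N-:8]C(=O)C(F)(F)F` the methylene carbon C1 is double-bonded to the cationic nitrogen N5, which also bears a methyl group, and the anionic nitrogen N8 next to it carries the trifluoroacetyl group. In `CO[C:6](C)=[CH2:9]` the terminal methylene carbon C9 is double-bonded to C6, and C6 bears a methoxy group and a methyl group. The two partners combine as drawn: `C[N+:5](=[CH2:1])[N-:8]C(=O)C(F)(F)F.CO[C:6](C)=[CH2:9]>>CO[C@@:6]1(C)[N:8](C(=O)C(F)(F)F)[N:5](C)[CH2:1][CH2:9]1`. Two bonds form, C1-C9 and N8-C6. C1-N5 drops to a single bond, as does C9-C6. The product `CO[C@]1(C)CCN(C)N1C(=O)C(F)(F)F` holds a five-membered ring.

As drawn, from left to right, this step is a 1,3-dipolar cycloaddition of an azomethine imine to an alkene.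

The forecaster reasoned that the trifluoroacetyl group would make the dipole electron-poor and reactive toward an electron-rich enol ether. It reasoned that C9 would attack C1 first and that N8 would then close onto C6. It expected this polarity-matched path to avoid much of the cost of distortion. The forecaster argued that trading two pi bonds for two new sigma bonds should release energy, and it thought that the lost delocalisation of the dipole would offset part of this. It reasoned that the new quaternary carbon should be well stabilized.

Now to the energies: here the level is ωB97M-V/def2-TZVP//B3LYP-D3(BJ)/def2-SVP in the gas phase, energies are told in electronic energy and a barrier is measured from the separated molecules, save where something else is named. The calculation assigns this step a 7.4 kcal/mol barrier in electronic energy above the separated molecules at ωB97M-V/def2-TZVP//B3LYP-D3(BJ)/def2-SVP in the gas phase. The blind forecast of 12.0 kcal/mol for the barrier in electronic energy above the separated molecules at ωB97M-V/def2-TZVP//B3LYP-D3(BJ)/def2-SVP in the gas phase was 4.6 kcal/mol too high.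

Going one term further, the same saddle point shows an 8.6 kcal/mol barrier in electronic energy with zero-point energy above the separated molecules at ωB97M-V/def2-TZVP//B3LYP-D3(BJ)/def2-SVP in the gas phase. The enthalpy of activation is the heat content of the saddle point minus that of the starting state, with vibrational and thermal terms included. Next comes an 8.3 kcal/mol barrier in enthalpy above the separated molecules at ωB97M-V/def2-TZVP//B3LYP-D3(BJ)/def2-SVP in the gas phase. The step then faces a 22.4 kcal/mol barrier in free energy (harmonic, 1 atm) above the separated molecules at ωB97M-V/def2-TZVP//B3LYP-D3(BJ)/def2-SVP in the gas phase. A different treatment of the soft vibrations leads to a 22.7 kcal/mol barrier in free energy (low modes after Grimme, 1 atm) above the separated molecules at ωB97M-V/def2-TZVP//B3LYP-D3(BJ)/def2-SVP in the gas phase. With the other standard state, the two treatments stand at a 20.5 kcal/mol barrier in free energy (harmonic, 1 M) above the separated molecules at ωB97M-V/def2-TZVP//B3LYP-D3(BJ)/def2-SVP in the gas phase and a 20.8 kcal/mol barrier in free energy (low modes after Grimme, 1 M) above the separated molecules at ωB97M-V/def2-TZVP//B3LYP-D3(BJ)/def2-SVP in the gas phase.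

These counts all start from the separated molecules. The two partners also form a complex at the reactant end of the path, and starting there yields a 9.0 kcal/mol barrier in electronic energy above the complex of the two partners at ωB97M-V/def2-TZVP//B3LYP-D3(BJ)/def2-SVP in the gas phase. The same starting point brings a 12.0 kcal/mol barrier in free energy (harmonic, 1 atm) above the complex of the two partners at ωB97M-V/def2-TZVP//B3LYP-D3(BJ)/def2-SVP in the gas phase. A separate question concerns the distance between the two zeros themselves. Counted from the complex of the two partners the barrier in electronic energy at B3LYP-D3(BJ)/def2-SVP in the gas phase is 4.6 kcal/mol higher than counted from the separated molecules. One caution: in a basis of this size each partner borrows the other's basis functions once the two are close, which lowers the complex and the transition state by a few kcal/mol against the separated molecules (basis-set superposition).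

The path then reaches the product. The step has a reaction energy of -35.0 kcal/mol in electronic energy between the minima at the two ends of the path at ωB97M-V/def2-TZVP//B3LYP-D3(BJ)/def2-SVP in the gas phase. The same path has a reaction energy of -31.3 kcal/mol in electronic energy between the minima at the two ends of the path at B3LYP-D3(BJ)/def2-SVP in the gas phase. The two sides show a reaction energy of -40.6 kcal/mol in electronic energy between the separate, relaxed molecules of the two sides at ωB97M-V/def2-TZVP//B3LYP-D3(BJ)/def2-SVP in the gas phase. The blind forecast of -36.0 kcal/mol for the reaction energy in electronic energy between the separate, relaxed molecules of the two sides at ωB97M-V/def2-TZVP//B3LYP-D3(BJ)/def2-SVP in the gas phase was 4.6 kcal/mol too high.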